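`O=[C:2]=[C:1](F)F.FC(F)[C:7]#[C:3]C(F)(F)F`

Notes to self on this step. The bonds to make are C1-C3 and C2-C7, and the drawing shows none breaking. C1-C2, the carbon-carbon double bond of the ketene, drops to a single bond. C7-C3 is a triple bond on the left of the arrow and a double bond on the right. The step as drawn: `O=[C:2]=[C:1](F)F.FC(F)[C:7]#[C:3]C(F)(F)F>>O=[C:2]1[C:1](F)(F)[C:3](C(F)(F)F)=[C:7]1C(F)F`. As drawn, from left to right, this step is a [2+2] cycloaddition of a ketene with an alkyne to a cyclobutenone.

Reading the labels off that line: C2 is the central carbon of the ketene, double-bonded to oxygen and to C1, and C1 carries both fluorines. In the alkyne, C3 carries the trifluoromethyl group and C7 the difluoromethyl group. The alkyne has different groups at its two ends, so the pairing matters: the one drawn here joins C1 to C3 and C2 to C7. The product is drawn with a four-membered ring. Going round that ring, the atoms are C2, C1, C3, C7. C2 keeps its oxygen as the ring carbonyl, C1 keeps both fluorines, and each fluorinated methyl group stays on its own alkyne carbon.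

What is open is how the path gets from one side of the arrow to the other. The conventions for everything below come here. Here the level is B3LYP-D3(BJ)/def2-SVP in the gas phase, energies are told in electronic energy and a barrier is measured from the complex of the two partners, save where something else is named. The bond orders are of Wiberg's kind, in the IAO basis.

Where does the transition state lie? The transition state comes at 13% of the stretch of the path in which the bonds change. How high is it? The calculation has a barrier that comes to 12.6 kcal/mol above the complex of the two partners, in electronic energy at B3LYP-D3(BJ)/def2-SVP in the gas phase. Right beside that stands a barrier that comes to 16.2 kcal/mol above the complex of the two partners, in electronic energy at ωB97M-V/def2-TZVP//B3LYP-D3(BJ)/def2-SVP in the gas phase. Is this transition state early or late? Early or late is judged here by the bond orders: on average the two forming bonds have come 22% of their way at the transition state (early under 40%, late over 60%), which makes it early; the place on the way, in per cent of the stretch, is a second measure. The path runs in two stages through a single transition state, with no minimum between them.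

Which of the two new bonds has come further at the transition state? At the transition state, C2-C7 is further along than C1-C3. And do C1-C3 and C2-C7 change together or one after the other? Along the path C1-C3 lags behind C2-C7. In the calculation, C2-C7 has made half of its change by 17% of the stretch of the path in which the bonds change, and C1-C3 has made half of its change by 63% of that stretch.

Now along the path. C2 and C7 are the atoms to watch here, with C1 and C3 beside them. At 25% of the stretch of the path in which the bonds change, the electronic energy at B3LYP-D3(BJ)/def2-SVP in the gas phase is 8.0 kcal/mol above the complex of the two partners, with C1-C3 at 2.75 Å (bond order 0.25), C2-C7 at 1.58 Å (0.74). Then look again at C1 and C3. At 76% of that stretch the energy is -13.1 kcal/mol, with C1-C3 at 2.00 Å (bond order 0.64), C2-C7 at 1.52 Å (0.90). From the point at 76% of that stretch the energy has 54.7 kcal/mol yet to fall to the minimum at the product end of the path. The calculation gives a -67.8 kcal/mol reaction energy between the minima at the two ends of the path, in electronic energy at B3LYP-D3(BJ)/def2-SVP in the gas phase.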